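`C=C[C:3]#[N+:1][O-:4].CN(C)C(=O)[C:6]#[N:7]`

Two bonds have to be made, C3-N7 and O4-C6, and none has to be broken outright, in the reaction `C=C[C:3]#[N+:1][O-:4].CN(C)C(=O)[C:6]#[N:7]>>C=C[c:3]1[n:1][o:4][c:6](C(=O)N(C)C)[n:7]1`. The step drawn here, read from left to right, is a 1,3-dipolar cycloaddition of a nitrile oxide to a cyano group. One molecule is the vinyl nitrile oxide `C=C[C:3]#[N+:1][O-:4]`: C3 carries the vinyl group and is triply bonded to N1, which bears the formal positive charge, and O4, bonded to N1, bears the formal negative charge. The other molecule is `CN(C)C(=O)[C:6]#[N:7]`: C6 is the carbon of the cyano group, triply bonded to N7, and its other neighbour is the carbonyl carbon of the dimethylamide group. N7 has no other neighbour. The C3-N7 bond joins the carbon of the nitrile oxide to the nitrogen of the cyano group, and the O4-C6 bond joins the oxygen of the nitrile oxide to the carbon of the cyano group. What is new in the product `C=C[c:3]1[n:1][o:4][c:6](C(=O)N(C)C)[n:7]1` is a five-membered ring of C3, N1, O4, C6 and N7, in which C3-N1 and N7-C6 are ring bonds, drawn triple on the left of the reaction. The formal charges on N1 and O4 are gone. Barriers from the separated molecules, in electronic energy, in the gas phase, on geometries optimised at B3LYP-D3(BJ)/def2-SVP. From M06-2X/def2-TZVP to ωB97M-V/def2-TZVP this step's barrier goes from 13.8 kcal/mol to 10.7 kcal/mol: by -3.1 kcal/mol. Eight of ten of the 67 steps of its class computed alike show a move between -3.3 kcal/mol and -2.3 kcal/mol, with a median of -2.9 kcal/mol: this step lies inside that span. On a next step computed alike the M06-2X/def2-TZVP barrier and the class's median together estimate the barrier that ωB97M-V/def2-TZVP would give, allowance 0.6 kcal/mol: in the class itself that held for eight of ten or more of the steps. By themselves this step's two barriers differ by 3.1 kcal/mol; the sum with the median, 10.9 kcal/mol, is 0.2 kcal/mol off, within the allowance. This step is itself among the 67 steps counted.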